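Start with what you can read off the drawing, the groups on and next to the reacting atoms: `CC(C)c1ccc[c:5]([C:2](=O)[N:3]=[N+:9]=[N-:8])c1>>CC(C)c1ccc[c:5]([N:3]=[C:2]=O)c1.[N:9]#[N:8]`. The step drawn here, read from left to right, is a Curtius rearrangement.

What do you have on the left? A benzene ring with two substituents, an isopropyl group and an acyl azide group, and one ring carbon lies between the two ring carbons that bear them. C5 is the ring carbon that bears the acyl azide group. Its neighbour outside the ring is C2, a carbonyl carbon, which carries a doubly bonded oxygen and is joined by a single bond to N3. And what hangs on N3? A chain of three nitrogens, N3, N9 and N8, drawn with two double bonds, a formal positive charge on N9 and a formal negative charge on N8. The molecule as a whole is neutral. The isopropyl group stands on another ring carbon and carries no label, and the oxygen on C2 carries none either: their bonds stay as drawn.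

Which bonds change? Five do: one forms, two break, and two gain in order. C5-C2 breaks, so the ring carbon parts from the carbonyl carbon. N3-N9 breaks, so the nitrogen chain comes apart between N3 and N9. C5-N3 forms, a new bond from the ring straight to nitrogen. C2-N3 rises to a double bond. N9-N8 rises to a triple bond.

What do you have on the right? Two molecules. The new one with the ring is an aryl isocyanate: C5 now bears N3, and C2 now bears two double bonds, one to N3 and one to its oxygen. N9 and N8 make up the second product, dinitrogen, a neutral molecule.

Both barriers count from the reactant at its lowest located minimum, at B3LYP-D3(BJ)/def2-SVP, with geometries and harmonic frequencies of that level, as an ideal gas at 298.15 K and 1 atm; in this class one molecule passes through the saddle point. A Gibbs free energy of activation adds to the electronic barrier the changes in zero-point energy, thermal enthalpy and, times minus the temperature, entropy. 41.0 kcal/mol in electronic energy, 35.9 kcal/mol in free energy: a correction of -5.1 kcal/mol. One molecule keeps its translation and nearly all its rotation: the entropy term alone comes to -2.5 kcal/mol. In the 220 reactions counted for this class the median correction is -3.6 kcal/mol, four in five from -4.9 kcal/mol to -3.1 kcal/mol; here it lies under that range. Among these reactions a correction of -3.6 kcal/mol brought the electronic barrier to the one in free energy, within a margin of 1.3 kcal/mol, in at least four cases in five. For this reaction the median correction gives 37.4 kcal/mol, the computed barrier 35.9 kcal/mol: a gap of 1.5 kcal/mol, outside the margin. B3LYP-D3(BJ)/def2-SVP puts this step's electronic barrier too high: on the same geometries ωB97M-V/def2-TZVP gives 31.9 kcal/mol.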